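`Clc1cccc([C:5]#[N+:9][O-:4])c1.COC(=O)[C:8]#[C:7]C(F)(F)F`

The bonds you have to make are C5-C7 and O4-C8, and you can find all four atoms in the reaction as drawn: `Clc1cccc([C:5]#[N+:9][O-:4])c1.COC(=O)[C:8]#[C:7]C(F)(F)F>>COC(=O)[c:8]1[o:4][n:9][c:5](-c2cccc(Cl)c2)[c:7]1C(F)(F)F`. The step drawn here, read from left to right, is a 1,3-dipolar cycloaddition of a nitrile oxide to an alkyne.

What is on the left? One molecule is the nitrile oxide: C5 is triply bonded to N9, N9 carries a formal plus charge, and O4, bonded to N9, carries a formal minus charge. A benzene ring with a chlorine in the meta position is attached to C5. The other molecule is the alkyne, with C7 and C8 as its two triply bonded carbons. Which groups do those two carbons carry? C7 bears a trifluoromethyl group, and C8 bears a methyl ester group, attached through its carbonyl carbon.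

What is on the right? One molecule, with a five-membered ring in it. C5-C7 forms between the carbon of the nitrile oxide and the alkyne carbon with the trifluoromethyl group. O4-C8 forms between the oxygen of the nitrile oxide and the alkyne carbon with the ester group. Which bonds are gone? You will find none: every pair of atoms bonded on the left is still bonded on the right. What changes is how those bonds are drawn. C5-N9, triple on the left, is double in the Kekulé drawing of the ring, and C7-C8, triple on the left, is double in that drawing too. The formal charges on N9 and O4 are gone as well.

A single level serves throughout, B3LYP-D3(BJ)/def2-SVP in the gas phase, for geometries and harmonic frequencies too; the two reaction energies told here are taken between the separate, relaxed molecules of the two sides, as the product side's energy less the reactant side's; throughout this class two molecules become one; 298.15 K, every species an ideal gas at 1 atm. This step has an electronic reaction energy of -83.9 kcal/mol; in free energy it stands at -63.6 kcal/mol: a correction of +20.3 kcal/mol. Two molecules end as one, so free motion has turned into vibration: the entropy term alone comes to +17.5 kcal/mol; zero-point energy and thermal enthalpy make up the other +2.8 kcal/mol of the correction. Whatever the class, over 22,021 computed steps in which two molecules become one, the largest with 28 non-hydrogen atoms, the median correction is +18.1 kcal/mol, four in five from +16.1 kcal/mol to +19.7 kcal/mol; a step of an unknown class can go by this: add 18.1 kcal/mol to its electronic reaction energy, give or take 2.0 kcal/mol. The margin is too narrow for some kinds of joining, though, whose correction is only about 15 kcal/mol. For the 231 steps counted in this class alone the correction has a median of +18.6 kcal/mol and spans +17.1 kcal/mol to +20.4 kcal/mol in four cases of five; this step lies inside that range. To estimate the reaction energy in free energy of a further step of this class, add 18.6 kcal/mol to its electronic reaction energy and allow 1.8 kcal/mol (how far that range reaches from its median); it is the correction's spread that the margin measures: how accurate the reaction energy is at this level is another matter. Here the rule by the count of molecules yields -65.8 kcal/mol and the calculation -63.6 kcal/mol: a gap of 2.2 kcal/mol, outside that rule's margin of 2.0 kcal/mol. With the class's median instead, -83.9 kcal/mol plus 18.6 kcal/mol makes -65.3 kcal/mol, 1.7 kcal/mol away from the computed -63.6 kcal/mol, inside the class's margin of 1.8 kcal/mol; here the class's rule comes nearer.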